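Take `C/[N:9]=[CH:8]/[O:1][CH:7]=O`. N9 carries a methyl group and is double-bonded to C8, C8 is joined to O1, and O1 is joined to the carbonyl carbon C7, which bears a hydrogen. In `C/[N:9]=[CH:8]/[O:1][C:7](=O)C1OCCO1` the chain is the same, and a 1,3-dioxolan-2-yl group stands on C7 in place of that hydrogen. The step is drawn for the hydrogen member as `C/[N:9]=[CH:8]/[O:1][CH:7]=O>>C[N:9]([CH:8]=[O:1])[CH:7]=O`. N9-C7 forms and O1-C7 breaks, while C8-O1 rises to a double bond and C8-N9 drops to a single bond. The group that varies thus sits on C7 itself, the atom that gains one bond and loses another in the same step, and the acetal carbon of the ring is directly attached to it.

From these structures the forecaster reasoned that the two ring oxygens would withdraw electron density and make C7 more electrophilic. It expected that help to be weakened, with the oxygens one carbon removed from C7. The forecaster argued that a formyl carbon should be the most accessible acyl carbon toward an approaching nucleophile. It expected this advantage to outweigh the inductive help, and it expected the acetal oxygens to offset some of the margin. The forecaster concluded that the hydrogen member would have the lower barrier, and it guessed a figure for the gap.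

What follows is electronic energy at ωB97M-V/def2-TZVP on geometries from B3LYP-D3(BJ)/def2-SVP in the gas phase wherever nothing else is named, with each barrier counted from the reactant at its lowest located minimum. Concerning the order of the two members, the blind forecast that the hydrogen member would have the lower barrier does not hold: the barrier in electronic energy above the reactant at its lowest located minimum at ωB97M-V/def2-TZVP//B3LYP-D3(BJ)/def2-SVP in the gas phase for the hydrogen member, 23.8 kcal/mol, is higher than that for the 1,3-dioxolan-2-yl member, 19.4 kcal/mol. As for the size of the difference, the blind forecast of 2.0 kcal/mol for the gap by which the hydrogen member would lie below the other, both barriers taken in electronic energy above the reactant at its lowest located minimum at ωB97M-V/def2-TZVP//B3LYP-D3(BJ)/def2-SVP in the gas phase, came out 6.4 kcal/mol too large. With the 1,3-dioxolan-2-yl group on C7, the barrier in electronic energy above the reactant at its lowest located minimum at ωB97M-V/def2-TZVP//B3LYP-D3(BJ)/def2-SVP in the gas phase of the 1,3-dioxolan-2-yl member lies 4.4 kcal/mol below that of the hydrogen member.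

The transition states come next, and the question goes to the forming bond at the varied carbon. N9-C7 at the transition state of the 1,3-dioxolan-2-yl member, 1.92 Å, is longer than that bond at the transition state of the hydrogen member, 1.86 Å. The breaking bond stands beside it, and bond orders now enter. Bond orders are Wiberg bond orders in the IAO basis, at B3LYP-D3(BJ)/def2-SVP. The two members are about the same in the O1-C7 distance and the mean share of their change in bond order that the two forming and breaking bonds have made, all at the transition state. How evenly the two bonds change is given by the synchronicity: the synchronicity at the transition state of the hydrogen member, 0.89, is larger than that at the transition state of the 1,3-dioxolan-2-yl member, 0.83. Along the path, the transition state is central in both members.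

The step ends at `C[N:9]([CH:8]=[O:1])[CH:7]=O` and `C[N:9]([CH:8]=[O:1])[C:7](=O)C1OCCO1`, where N9 carries both C7 and C8 as carbonyl carbons. The reaction energy in electronic energy between the separate, relaxed molecules of the two sides at ωB97M-V/def2-TZVP//B3LYP-D3(BJ)/def2-SVP in the gas phase for the hydrogen member, -20.7 kcal/mol, and that for the 1,3-dioxolan-2-yl member, -20.4 kcal/mol, are about the same. For the barriers at the geometry's own level, the barrier in electronic energy above the reactant at its lowest located minimum at B3LYP-D3(BJ)/def2-SVP in the gas phase for the hydrogen member, 22.8 kcal/mol, is higher than that for the 1,3-dioxolan-2-yl member, 17.0 kcal/mol.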